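`C[C:4]1(C)[O:6][CH:2]=[C:1]1c1ccccn1`

O6-C4 has to break in `C[C:4]1(C)[O:6][CH:2]=[C:1]1c1ccccn1>>C[C:4](C)=[C:1](c1ccccn1)[CH:2]=[O:6]`, and no bond between atoms that were apart has to be made. The reactant holds a four-membered ring, and the step opens it. Read the drawing further: C2-C1 drops to a single bond, O6-C2 rises to a double bond, and C1-C4 rises to a double bond. C4 carries two methyl groups, C2 carries one hydrogen, and C1 carries the pyridine ring, joined through the carbon next to its nitrogen.

The step drawn here, read from left to right, is a four-electron ring opening of a 2H-oxete.

A drawing of the two ends says nothing about the road between them, and a careful reader wants that road measured. How long has O6-C4 become at the saddle point? The optimised reactant starts from an O6-C4 distance of 1.51 Å at the reactant end of the path, and next comes an O6-C4 distance of 2.14 Å at the transition state.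

A distance alone leaves the bonding open, and one definition has to come in here: by bond order is meant the Wiberg bond order in the IAO basis, by charge the IAO charge, at B3LYP-D3(BJ)/def2-SVP. How much of the O6-C4 bond remains? The saddle point has an O6-C4 bond order of 0.36 at the transition state, and O6-C4 stands at 64% of its change in bond order. What of its neighbours at that same point? The calculation has an O6-C2 bond order of 1.46, a C1-C4 bond order of 1.14 and a C2-C1 bond order of 1.39.

Where between the two ends does that place the saddle point? This is a late transition state. Does the path break into separate events on the way? Along the path the bonds change in one stage.

Which end of the breaking bond takes up electrons as it stretches? O6 is the atom to check, and the calculation has O6 with a charge of -0.37 e at the reactant end of the path, then O6 with a charge of -0.46 e at the transition state. The other end of the bond is C4 with a charge of 0.27 e at the reactant end of the path, then C4 with a charge of 0.30 e at the transition state.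

Only now does the question of cost make sense, and it needs its terms stated. The level is M06-2X/def2-TZVP//B3LYP-D3(BJ)/def2-SVP in the gas phase, the energies are given in free energy (low modes after Grimme, 1 atm) and a barrier is counted from the minimum at the reactant end of the path, unless something else is named. How high is the pass? The step has to cross a 27.5 kcal/mol barrier in free energy (low modes after Grimme, 1 atm) above the minimum at the reactant end of the path at M06-2X/def2-TZVP//B3LYP-D3(BJ)/def2-SVP in the gas phase.

And where does the step end, once the pass is crossed? The calculation gives a reaction energy of -16.2 kcal/mol in free energy (low modes after Grimme, 1 atm) between the minima at the two ends of the path at M06-2X/def2-TZVP//B3LYP-D3(BJ)/def2-SVP in the gas phase.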